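`FC(F)(F)[C:9]1=[C:6](c2ccccc2)[CH2:7][C:5](=[O:1])[CH2:3]1`

A phenyl group sits on C6 and a trifluoromethyl group on C9, the two ends of the ring double bond C6-C9. C6 is bonded to the methylene carbon C7, C9 is bonded to the methylene carbon C3, and both methylene carbons are bonded to the carbonyl carbon C5, which bears O1. These five carbons make up a five-membered ring. The step as drawn runs `FC(F)(F)[C:9]1=[C:6](c2ccccc2)[CH2:7][C:5](=[O:1])[CH2:3]1>>[O+:1]#[C-:5].FC(F)(F)[C:9]([C:6](c1ccccc1)=[CH2:7])=[CH2:3]`. As drawn, from left to right, this step is a cheletropic loss of carbon monoxide from a cyclic ketone to a diene. The drawn structures require that C7-C5 and C3-C5 break, that C7-C6 and C9-C3 each rise to a double bond, that C5-O1 rises to a triple bond, and that C6-C9 drops to a single bond.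

The forecaster reasoned that C3 and C7 would have to pyramidalize and twist in a coordinated way, though it was mistaken about the pyramidalizing, as these carbons start tetrahedral and flatten. The forecaster thought that the phenyl group could delocalize radical-like character developing at C7 and lower the barrier somewhat, but the premise is mistaken: such character can spread to C9, not into a phenyl group on C6, the middle carbon of the allyl unit. It reasoned that the trifluoromethyl group would slightly weaken the adjacent ring framework. The forecaster expected a barrier a little below that of the unsubstituted parent ring. For the reaction energy, the forecaster reasoned that carbon monoxide and the diene conjugation would not fully compensate for the two carbon-carbon single bonds lost. It expected an endothermic reaction energy.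

What follows is electronic energy at ωB97M-V/def2-TZVP on geometries from B3LYP-D3(BJ)/def2-SVP in the gas phase wherever nothing else is named, with each barrier counted from the reactant at its lowest located minimum. The calculation arrives at a barrier in electronic energy above the reactant at its lowest located minimum at ωB97M-V/def2-TZVP//B3LYP-D3(BJ)/def2-SVP in the gas phase that comes to 56.7 kcal/mol. The blind forecast of 47.0 kcal/mol for the barrier in electronic energy above the reactant at its lowest located minimum at ωB97M-V/def2-TZVP//B3LYP-D3(BJ)/def2-SVP in the gas phase was 9.7 kcal/mol too low.

Zero-point energy is the vibrational energy that a molecule retains in its lowest vibrational state. With this term included, the saddle point stands at a barrier in electronic energy with zero-point energy above the reactant at its lowest located minimum at ωB97M-V/def2-TZVP//B3LYP-D3(BJ)/def2-SVP in the gas phase that comes to 54.3 kcal/mol. The enthalpy counterpart is a barrier in enthalpy above the reactant at its lowest located minimum at ωB97M-V/def2-TZVP//B3LYP-D3(BJ)/def2-SVP in the gas phase that comes to 54.6 kcal/mol. The harmonic treatment of free energy gives a barrier in free energy (harmonic, 1 atm) above the reactant at its lowest located minimum at ωB97M-V/def2-TZVP//B3LYP-D3(BJ)/def2-SVP in the gas phase that comes to 53.8 kcal/mol. Treating the low modes after Grimme brings a barrier in free energy (low modes after Grimme, 1 atm) above the reactant at its lowest located minimum at ωB97M-V/def2-TZVP//B3LYP-D3(BJ)/def2-SVP in the gas phase that comes to 54.1 kcal/mol. With the standard state changed, the harmonic treatment gives a barrier in free energy (harmonic, 1 M) above the reactant at its lowest located minimum at ωB97M-V/def2-TZVP//B3LYP-D3(BJ)/def2-SVP in the gas phase that comes to 53.8 kcal/mol. The same change in the low-mode treatment gives a barrier in free energy (low modes after Grimme, 1 M) above the reactant at its lowest located minimum at ωB97M-V/def2-TZVP//B3LYP-D3(BJ)/def2-SVP in the gas phase that comes to 54.1 kcal/mol.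

The next question is how the barrier responds to the level of theory on unchanged geometries. With the saddle point and the minima on both sides kept as optimised at B3LYP-D3(BJ)/def2-SVP, the barrier in electronic energy above the reactant at its lowest located minimum in the gas phase comes to 55.6 kcal/mol at B3LYP-D3(BJ)/def2-SVP, 55.7 kcal/mol at B3LYP/6-31G(d), 60.0 kcal/mol at ωB97X-D/def2-TZVP and 56.7 kcal/mol at ωB97M-V/def2-TZVP. Set against the level of the geometries, two of these values can be stated as shifts. Going from B3LYP-D3(BJ)/def2-SVP to B3LYP/6-31G(d)//B3LYP-D3(BJ)/def2-SVP, in electronic energy in the gas phase, moves the barrier, counted from the reactant at its lowest located minimum, by 0.1 kcal/mol, which counts as about the same. Going from B3LYP-D3(BJ)/def2-SVP to ωB97X-D/def2-TZVP//B3LYP-D3(BJ)/def2-SVP, in electronic energy in the gas phase, raises the barrier, counted from the reactant at its lowest located minimum, by 4.5 kcal/mol.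

Continuum solvent comes last, with two treatments for each of two solvents. The first solvent gives this pair: going from the gas phase to a conductor-like polarizable continuum model of toluene at B3LYP-D3(BJ)/def2-SVP, in electronic energy, raises the barrier, counted from the reactant at its lowest located minimum, by 1.2 kcal/mol, and going from the gas phase to the SMD (solvation model based on density) continuum model of toluene at B3LYP-D3(BJ)/def2-SVP, in electronic energy, raises the barrier, counted from the reactant at its lowest located minimum, by 3.5 kcal/mol. The second solvent repeats the comparison: going from the gas phase to a conductor-like polarizable continuum model of acetonitrile at B3LYP-D3(BJ)/def2-SVP, in electronic energy, raises the barrier, counted from the reactant at its lowest located minimum, by 2.1 kcal/mol, and going from the gas phase to the SMD (solvation model based on density) continuum model of acetonitrile at B3LYP-D3(BJ)/def2-SVP, in electronic energy, raises the barrier, counted from the reactant at its lowest located minimum, by 4.2 kcal/mol.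

The step ends in products. The path has a 24.8 kcal/mol reaction energy in electronic energy between the minima at the two ends of the path at ωB97M-V/def2-TZVP//B3LYP-D3(BJ)/def2-SVP in the gas phase. The geometry level has a 29.7 kcal/mol reaction energy in electronic energy between the minima at the two ends of the path at B3LYP-D3(BJ)/def2-SVP in the gas phase. The separated products show a 25.9 kcal/mol reaction energy in electronic energy between the separate, relaxed molecules of the two sides at ωB97M-V/def2-TZVP//B3LYP-D3(BJ)/def2-SVP in the gas phase. The blind forecast of 16.0 kcal/mol for the reaction energy in electronic energy between the separate, relaxed molecules of the two sides at ωB97M-V/def2-TZVP//B3LYP-D3(BJ)/def2-SVP in the gas phase was 9.9 kcal/mol too low.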